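Start with the drawing. `C/[N:6]=[N+:2](\C)[N-:7]C` is an open chain of three nitrogens, and every one of them carries one methyl group. N2 is the middle atom and bears the formal plus charge, N7 at one end bears the formal minus charge, and N6 at the other end is joined to N2 by a double bond. The other molecule, `C[CH:5]=[CH2:9]`, is propene: C5 carries the methyl group, and C9 is the methylene end of the double bond.

Bring the two together and the ends of the chain meet the two alkene carbons. N6 bonds to C9 and N7 bonds to C5, so two new bonds form and a ring of five atoms closes, made of three nitrogens and two carbons. N6-N2 drops to a single bond, and C9-C5 drops to a single bond. Every nitrogen keeps its methyl group, and C5 keeps its own.

Both paths make these same bonds from the same two molecules. What separates them is the name: path 1 goes through an endo transition state and ends at `C[C@H:5]1[CH2:9][N:6](C)[N:2](C)[N:7]1C`, and path 2 goes through an exo transition state and ends at `C[C@@H:5]1[CH2:9][N:6](C)[N:2](C)[N:7]1C`. The two drawn products are mirror images, but the configuration drawn at C5 is arbitrary, since each path gives both enantiomers.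

The forecaster reasoned that the electronic matching would be identical on the two paths, since the same carbon would meet the same nitrogen on each. It reasoned that any difference would come down to how the propene methyl group sat relative to the three nitrogen methyl groups. The forecaster thought that no attractive contact would favour the endo arrangement. On path 1 the propene methyl group would have to pass over the central nitrogen and its methyl group, while on path 2 it would point into open space. The forecaster expected that path 2 would have the lower barrier.

What follows is electronic energy at ωB97M-V/def2-TZVP on geometries from B3LYP-D3(BJ)/def2-SVP in the gas phase wherever nothing else is named, with each barrier counted from the separated molecules. As to the two barriers, the blind forecast that path 2 would have the lower barrier does not hold: the barrier in electronic energy above the separated molecules at ωB97M-V/def2-TZVP//B3LYP-D3(BJ)/def2-SVP in the gas phase on path 1, 20.6 kcal/mol, and that on path 2, 21.1 kcal/mol, are about the same.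

Now the two saddle points, one at a time. By bond order is meant the Wiberg bond order in the IAO basis, at B3LYP-D3(BJ)/def2-SVP. The endo structure shows 2.10 Å for N6-C9 and 2.14 Å for N7-C5 at the transition state of path 1. As for the progress of the two new bonds there, at the transition state of path 1, N6-C9 and N7-C5 are about equally far along. The exo structure shows 2.08 Å for N6-C9 and 2.18 Å for N7-C5 at the transition state of path 2. At the transition state of path 2, N6-C9 and N7-C5 are about equally far along. Where along the reaction does each saddle point stand? The transition state is central in both paths.

Setting the two barriers side by side, the barrier in electronic energy above the separated molecules at ωB97M-V/def2-TZVP//B3LYP-D3(BJ)/def2-SVP in the gas phase of path 2 and that of path 1 lie 0.5 kcal/mol apart, which counts as about the same. Path 1 and path 2 lie too close to name a winner.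

What differs between the two saddle points? C5 is the carbon with the methyl group, and N7 is the chain end with the formal minus charge. Between the two structures, N7-C5 at the transition state of path 1, 2.14 Å, is shorter than that bond at the transition state of path 2, 2.18 Å. The two paths are about the same in the N6-C9 distance, the mean share of their change in bond order that the two forming bonds have made and the synchronicity, all at the transition state.

The two ring products come next. The reaction energy in electronic energy between the separate, relaxed molecules of the two sides at ωB97M-V/def2-TZVP//B3LYP-D3(BJ)/def2-SVP in the gas phase on path 1, -32.5 kcal/mol, and that on path 2, -32.5 kcal/mol, are about the same.

The last question is how the two barriers look with the method that built the structures. The barrier in electronic energy above the separated molecules at B3LYP-D3(BJ)/def2-SVP in the gas phase on path 1, 15.9 kcal/mol, and that on path 2, 16.5 kcal/mol, are about the same.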